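What happens to the atoms in this step, and how far can its barrier differ between two kinds of calculation?

Let us read the groups on the reacting atoms straight off the drawing: `CS[C:2](=[S:5])[O:1][c:9]1cccc(-c2cccc(C#N)c2)c1>>CS[C:2]([S:5][c:9]1cccc(-c2cccc(C#N)c2)c1)=[O:1]`. As drawn, from left to right, this step is a 1,3 shift of an aryl group from oxygen to sulfur in O-aryl thiono compounds.

The central carbon of the reactant is C2. It bears a methylthio group, a double bond to S5 and a single bond to O1. S5 is a terminal sulfur, bonded to C2 alone. O1 is the bridging atom of the reactant, with one bond to C2 and one to C9. C9 is a carbon of a benzene ring and carries no hydrogen, while each of the two ring carbons next to it carries one hydrogen. That ring has one further substituent, meta to C9: a second benzene ring. The second ring holds a cyano group meta to the bond that joins the two rings. No atom in the molecule has a formal charge, and reactant and product are isomers of each other.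

Now the changes. C9-O1 breaks and C9-S5 forms. O1-C2 rises to a double bond, and C2-S5 drops to a single bond. What is new in the product is a carbonyl group at C2, with O1 as its terminal oxygen, and a sulfur bridge, S5, between C2 and C9.

Barriers from the reactant at its lowest located minimum, in electronic energy, in the gas phase, on geometries optimised at B3LYP-D3(BJ)/def2-SVP. This step's barrier reads 40.5 kcal/mol at B3LYP-D3(BJ)/def2-SVP and 37.9 kcal/mol at B3LYP-D3(BJ)/def2-TZVP, a move by -2.6 kcal/mol. The median move among 253 steps of its class computed alike is -2.3 kcal/mol; eight of ten of those steps lie between -2.5 kcal/mol and -1.9 kcal/mol: this step lies under the lower end of that span. The B3LYP-D3(BJ)/def2-TZVP barrier of a next step computed alike is estimated from its B3LYP-D3(BJ)/def2-SVP barrier by adding the class's median, and 0.4 kcal/mol is the allowance: of the steps counted, eight of ten or more bear that out. The bare distance between this step's two barriers is 2.6 kcal/mol; the class's median added gives a sum of 38.2 kcal/mol, 0.3 kcal/mol away: within the allowance; that allowance is the span's longer side from the median: a step can lie beyond the end nearer the median and within the allowance. The 253 steps counted include this step.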